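I have one drawing to work from: `CC(=O)OCc1cccc[c:8]1[N+:5]#[C-:3]>>CC(=O)OCc1cccc[c:8]1[C:3]#[N:5]`. The forecaster pictured the aryl carbon C8 swinging from N5 over to C3. The step drawn here, read from left to right, is a rearrangement of an isocyanide to a nitrile.

I read the drawing slowly and I commit to each line of it. The left side has a ring with two neighbouring substituents. One is a methylene end. An oxygen links that methylene to a carbonyl carbon, and a methyl group closes the ester group. The other substituent is the isocyanide group, joined to the ring through N5 at C8. N5 bears a formal plus charge. The terminal C3 bears a formal minus charge. On the right the same ring atom C8 holds C3, and N5 is the terminal atom of a cyano group. No formal charges remain there. C3 and N5 stay joined to each other on both sides. So only C8 changes partner. Two bonds are on my list. C8-N5 breaks. C8-C3 forms. No atom of the ester group appears on that list. That settles the connectivity.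

Now I follow the forecaster's road from those structures. The forecaster pictured a bridged triangle at the top of the path. The forecaster assumed that C8 would be partly bonded to both C3 and N5 there. It reasoned that the carbon-nitrogen triple bond would stay essentially intact during the swing. The forecaster reasoned that the aryl carbon would have to detach partly from nitrogen ahead of much bonding to carbon, and that this would fix the height of the barrier. The methylene end with its ester group should be too remote to matter. The forecaster concluded that the barrier should stay close to that of a plain aryl isocyanide. It judged a single figure for the barrier from these points.

The lengths came next in that reasoning. Both partial bonds should be stretched beyond normal single bonds. The forecaster expected the breaking bond to N5 to be a little shorter than the forming bond to C3. Bond breaking and bond making should be roughly balanced in so symmetric-looking a bridge. The forecaster concluded that the transition state would be central despite a strongly exothermic reaction.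

I have that reasoning down. I go to the calculation now. What follows is free energy (harmonic, 1 atm) at ωB97M-V/def2-TZVP on geometries from B3LYP-D3(BJ)/def2-SVP in the gas phase wherever nothing else is named, with each barrier counted from the reactant at its lowest located minimum.

I take the energies one at a time. For the overall balance the computed figure is a reaction energy of -19.3 kcal/mol in free energy (harmonic, 1 atm) between the separate, relaxed molecules of the two sides at ωB97M-V/def2-TZVP//B3LYP-D3(BJ)/def2-SVP in the gas phase.

How high is the top? The calculation gives a 35.3 kcal/mol barrier in free energy (harmonic, 1 atm) above the reactant at its lowest located minimum at ωB97M-V/def2-TZVP//B3LYP-D3(BJ)/def2-SVP in the gas phase. The blind forecast of 37.0 kcal/mol for the barrier in free energy (harmonic, 1 atm) above the reactant at its lowest located minimum at ωB97M-V/def2-TZVP//B3LYP-D3(BJ)/def2-SVP in the gas phase came out 1.7 kcal/mol too high, which counts as a hit.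

What kind of path is it? The path has a single stage. The optimised structure at the top has a single imaginary frequency of 380i cm-1. Of the stretching of the two forming and breaking bonds in the imaginary mode, C8-N5 makes up 81%.

How stretched are the two bonds? I start with the bond that breaks. The path opens with C8-N5 measuring 1.38 Å at the reactant end of the path, and the stretched bond shows C8-N5 measuring 1.78 Å at the transition state. The forecast of 1.81 Å for C8-N5 came out 0.03 Å too long, which counts as a hit.

The bond that forms comes next, with C8-C3 measuring 1.64 Å. The forecast of 1.86 Å for C8-C3 came out 0.22 Å too long. The path closes with C8-C3 measuring 1.44 Å at the product end of the path.

I still want the electrons. Bond orders are Wiberg bond orders in the IAO basis and charges are IAO charges, at B3LYP-D3(BJ)/def2-SVP. I put -0.10 e on N5 at the reactant end of the path beside -0.17 e on N5 at the transition state. I set 0.08 e on C8 at the reactant end of the path beside 0.09 e on C8 at the transition state. I add -0.07 e on C3 at the reactant end of the path with -0.07 e on C3 at the transition state.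

How far have the bonds come? The new bond stands at a bond order of 0.68 for C8-C3, and the old one at a bond order of 0.45 for C8-N5. C8-C3 has made 62% of its change in bond order, and C8-N5 has made 59% of its change in bond order. The two forming and breaking bonds have made 60% of their change in bond order on average. Across the pair I note a synchronicity of 0.98 at the transition state. As for where the top of the path lies, the blind forecast that the transition state would be central does not hold: the transition state is late.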